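`COC(=O)[N:9]=[N+:8]=[N-:5].CCC/[CH:4]=[CH:2]\C`

The ester group sits directly on N9, at one end of the three-nitrogen chain N9, N8, N5. On the alkene, C4 carries a propyl chain and C2 a methyl group, and the two are drawn cis. The reaction as drawn is `COC(=O)[N:9]=[N+:8]=[N-:5].CCC/[CH:4]=[CH:2]\C>>CCC[C@H:4]1[N:9](C(=O)OC)[N:8]=[N:5][C@H:2]1C`.

The step drawn here, read from left to right, is a 1,3-dipolar cycloaddition of an azide to an alkene.

N9-C4 and N5-C2 are the two bonds that form, and they close a five-membered ring. C4-C2 drops to a single bond, and N9-N8 drops to a single bond as well.

The forecaster reasoned that the ester group on N9 would pull electron density from the azide. The two alkyl groups should activate the alkene only a little. The forecaster concluded that the barrier would lie below that of a simple alkyl azide with an isolated alkene. The forecaster reasoned that two pi bonds would be traded for two new single bonds to nitrogen. It expected a clearly downhill step with the gain trimmed somewhat by the new ring.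

Now for the climb itself: what follows is electronic energy at ωB97M-V/def2-TZVP on geometries from B3LYP-D3(BJ)/def2-SVP in the gas phase, with each barrier counted from the separated molecules, wherever nothing else is named. The calculation puts the saddle point at a barrier of 19.7 kcal/mol above the separated molecules, in electronic energy at ωB97M-V/def2-TZVP//B3LYP-D3(BJ)/def2-SVP in the gas phase. The blind forecast of 21.0 kcal/mol for the barrier in electronic energy above the separated molecules at ωB97M-V/def2-TZVP//B3LYP-D3(BJ)/def2-SVP in the gas phase was 1.3 kcal/mol too high, which counts as a hit.

Next on the ladder comes a barrier of 20.8 kcal/mol above the separated molecules, in electronic energy with zero-point energy at ωB97M-V/def2-TZVP//B3LYP-D3(BJ)/def2-SVP in the gas phase. After that stands a barrier of 20.4 kcal/mol above the separated molecules, in enthalpy at ωB97M-V/def2-TZVP//B3LYP-D3(BJ)/def2-SVP in the gas phase.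

The next rung is the quantity that connects a barrier to a rate: the gap between the saddle point and its starting point once temperature and pressure are counted in. The first version of it is a barrier of 33.5 kcal/mol above the separated molecules, in free energy (harmonic, 1 atm) at ωB97M-V/def2-TZVP//B3LYP-D3(BJ)/def2-SVP in the gas phase. Treating the low modes separately gives a barrier of 34.3 kcal/mol above the separated molecules, in free energy (low modes after Grimme, 1 atm) at ωB97M-V/def2-TZVP//B3LYP-D3(BJ)/def2-SVP in the gas phase. Changing the standard state from there brings a barrier of 32.4 kcal/mol above the separated molecules, in free energy (low modes after Grimme, 1 M) at ωB97M-V/def2-TZVP//B3LYP-D3(BJ)/def2-SVP in the gas phase. The same change on the harmonic route brings a barrier of 31.6 kcal/mol above the separated molecules, in free energy (harmonic, 1 M) at ωB97M-V/def2-TZVP//B3LYP-D3(BJ)/def2-SVP in the gas phase.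

Up to here every count has started from the separated molecules. The two partners also form a complex at the reactant end of the path, and from that minimum the calculation shows a barrier of 25.0 kcal/mol above the complex of the two partners, in electronic energy at ωB97M-V/def2-TZVP//B3LYP-D3(BJ)/def2-SVP in the gas phase. The matching count with treated low modes comes to a barrier of 26.7 kcal/mol above the complex of the two partners, in free energy (low modes after Grimme, 1 atm) at ωB97M-V/def2-TZVP//B3LYP-D3(BJ)/def2-SVP in the gas phase. Counted from the complex of the two partners the barrier in electronic energy at B3LYP-D3(BJ)/def2-SVP in the gas phase is 7.2 kcal/mol higher than counted from the separated molecules. Keep basis-set superposition in mind: with a double-zeta basis, partners that sit close use each other's basis functions, so the complex and the saddle point both come out a few kcal/mol too low relative to the separated molecules.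

The path ends at the five-membered ring of `CCC[C@@H]1[C@H](C)N=NN1C(=O)OC`. The step has a -33.3 kcal/mol reaction energy between the separate, relaxed molecules of the two sides, in electronic energy at ωB97M-V/def2-TZVP//B3LYP-D3(BJ)/def2-SVP in the gas phase. The blind forecast of -28.0 kcal/mol for the reaction energy in electronic energy between the separate, relaxed molecules of the two sides at ωB97M-V/def2-TZVP//B3LYP-D3(BJ)/def2-SVP in the gas phase was 5.3 kcal/mol too high. The path itself shows a -24.9 kcal/mol reaction energy between the minima at the two ends of the path, in electronic energy at ωB97M-V/def2-TZVP//B3LYP-D3(BJ)/def2-SVP in the gas phase. The same path also carries a -21.0 kcal/mol reaction energy between the minima at the two ends of the path, in electronic energy at B3LYP-D3(BJ)/def2-SVP in the gas phase.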